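Let us start at the board with the two partners, `[CH:6]#[N+:2][S-:3]` and `C[C:1](C)=[CH:9]C1CCC1`. In the first, C6 carries one hydrogen and is triple-bonded to N2. N2 bears the formal positive charge, and S3, at the other end of the chain, bears the formal negative charge. In the second, C1 and C9 share the double bond. C1 carries two methyl groups, and C9 carries one hydrogen and a cyclobutyl ring. So the two ends of the double bond are dressed differently: C1 has no hydrogen, C9 has one.

Written out, the step is `[CH:6]#[N+:2][S-:3].C[C:1](C)=[CH:9]C1CCC1>>C[C:1]1(C)[CH:6]=[N:2][S:3][C@H:9]1C1CCC1`. As drawn, from left to right, this step is a 1,3-dipolar cycloaddition of a nitrile sulfide to an alkene.

Now we read across the arrow, atom by atom. Two bonds form: C6-C1 and S3-C9. C1-C9 drops to a single bond. C6-N2, drawn triple on the left, is drawn double on the right. N2 and S3 stay bonded to each other, and C6 keeps its hydrogen. The two methyl groups stay on C1, and the cyclobutyl ring stays on C9. The product as drawn holds a five-membered ring joined to a four-membered ring. The formal charges of the left side are gone on the right.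

That much comes from the drawing alone, and the drawing gives no position and no height for the transition state. For those we turn to the calculation, and we note its convention on the board: what follows is electronic energy at B3LYP-D3(BJ)/def2-SVP in the gas phase wherever nothing else is named, with each barrier counted from the complex of the two partners. By bond order is meant the Wiberg bond order in the IAO basis, by charge the IAO charge.

Where does the transition state lie? The transition state comes at 25% of the stretch of the path in which the bonds change. Judged by how far the bond changes have come at the transition state, 25% on average (under 40% early, over 60% late), the transition state is early; the per cent of the stretch says where it lies on the way, which is another measure. Our eyes go to C6 and C1, and to S3 and C9: at 25% of the stretch of the path in which the bonds change the electronic energy at B3LYP-D3(BJ)/def2-SVP in the gas phase is 11.4 kcal/mol above the complex of the two partners, with C6-C1 at 2.22 Å (bond order 0.28), S3-C9 at 2.91 Å (0.22).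

How high is the barrier? The climb comes out as a barrier of 11.4 kcal/mol in electronic energy above the complex of the two partners at B3LYP-D3(BJ)/def2-SVP in the gas phase. Beside it stands a barrier of 14.9 kcal/mol in electronic energy above the complex of the two partners at ωB97M-V/def2-TZVP//B3LYP-D3(BJ)/def2-SVP in the gas phase.

The path runs in one stage. Then we return to the same two pairs of atoms, C6 with C1 and S3 with C9: at 74% of the stretch of the path in which the bonds change the electronic energy at B3LYP-D3(BJ)/def2-SVP in the gas phase is 13.3 kcal/mol below the complex of the two partners, with C6-C1 at 1.56 Å (bond order 0.91), S3-C9 at 2.47 Å (0.72). The point at 74% of that stretch is not the path's end: its energy stands 25.9 kcal/mol above the minimum at the product end of the path. The calculation finds a -39.2 kcal/mol reaction energy in electronic energy between the minima at the two ends of the path at B3LYP-D3(BJ)/def2-SVP in the gas phase. This step's reaction energy is better taken from ωB97M-V/def2-TZVP, which on the same geometries gives -48.4 kcal/mol.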